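The bonds to be made and broken in `C[Si](C)(C)[C:2]1=[CH:1][C:4](=O)[C@H:6]1C#N>>C[Si](C)(C)/[C:2]([CH:1]=[C:4]=O)=[CH:6]\C#N` all lie among C1, C2, C4 and C6. The step drawn here, read from left to right, is an electrocyclic ring opening of a cyclobutenone to a vinylketene. The reactant is a four-membered ring of these four carbons, and the connections around it run from C2 to C1, from C1 to C4, from C4 to C6 and from C6 back to C2. The ring holds one carbon-carbon double bond, C1-C2, and one carbonyl group, at C4. C2 bears a trimethylsilyl group and no hydrogen. C1 bears one hydrogen. C4 bears the carbonyl oxygen and no hydrogen. C6 is the saturated carbon of the ring: it bears one hydrogen and a cyano group, and it is the stereocentre of the molecule, with its configuration given in the drawing. The silyl and cyano groups thus stand on adjacent ring carbons, and C6 is also the ring neighbour of the carbonyl carbon.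

C4-C6 breaks, and this opens the ring. No new bond forms between atoms that were unbonded in the reactant. C1-C2 drops to a single bond. C4-C1 rises to a double bond. C2-C6 rises to a double bond. The product is an open chain whose new features are a ketene unit, in which C4 now bears C1 and the oxygen through two double bonds, and an alkene C2-C6, in which C6 now bears its hydrogen and the cyano group. As drawn, the trimethylsilyl and cyano groups stand on the same side of that alkene, and the stereocentre at C6 is gone.

In this class one molecule passes through the saddle point; level, geometries and harmonic frequencies: B3LYP-D3(BJ)/def2-SVP, gas phase; both barriers count from the minimum at the reactant end of the path. The energy that vibrations keep at absolute zero, the zero-point energy, differs between starting point and saddle point: that difference is added. In electronic energy 17.9 kcal/mol, with zero-point energy 16.4 kcal/mol: this reaction's correction comes to -1.5 kcal/mol. 96 reactions counted for the class: a median correction of -1.6 kcal/mol, four in five between -1.8 kcal/mol and -1.4 kcal/mol. A margin of 0.2 kcal/mol around the electronic barrier less 1.6 kcal/mol took in at least four in five of these reactions: keep it for a further reaction. 17.9 kcal/mol less 1.6 kcal/mol leaves 16.3 kcal/mol; computed: 16.4 kcal/mol; the gap, 0.1 kcal/mol, lies inside the margin.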